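As drawn, the nitrile oxide `O=[N+]([O-])c1ccc([C:4]#[N+:5][O-:7])cc1` carries its reacting carbon C4 directly on a benzene ring whose opposite position bears a nitro group; C4 is joined to N5, which has a formal positive charge, and N5 to O7, which has a formal negative one. Its partner `C[C:8]1=[CH:1]C1` is a three-membered ring with a double bond between C8 and C1. C8 bears a methyl group, C1 a hydrogen. In the product `C[C@@:8]12C[C@@H:1]1[O:7][N:5]=[C:4]2c1ccc([N+](=O)[O-])cc1` two new bonds appear: C4-C8 forms and O7-C1 forms, while C4-N5 drops to a double bond and C8-C1 drops to a single bond. The reacting atoms form a ring of five atoms at the saddle point.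

How high is this saddle point, and how does the answer depend on the quantity that is quoted? A convention comes first: barriers are counted from the separated molecules; unless something else is named they are given in electronic energy, in the gas phase, at ωB97M-V/def2-TZVP//B3LYP-D3(BJ)/def2-SVP. In that convention the calculation gives a barrier in electronic energy above the separated molecules at ωB97M-V/def2-TZVP//B3LYP-D3(BJ)/def2-SVP in the gas phase that comes to 12.4 kcal/mol.

The kinds of energy can now be taken in turn. With the vibrational ground state included one obtains a barrier in electronic energy with zero-point energy above the separated molecules at ωB97M-V/def2-TZVP//B3LYP-D3(BJ)/def2-SVP in the gas phase that comes to 13.2 kcal/mol. The thermal terms lead to a barrier in enthalpy above the separated molecules at ωB97M-V/def2-TZVP//B3LYP-D3(BJ)/def2-SVP in the gas phase that comes to 12.7 kcal/mol. Next in the series, the computed value for this cycloaddition is a barrier in free energy (harmonic, 1 atm) above the separated molecules at ωB97M-V/def2-TZVP//B3LYP-D3(BJ)/def2-SVP in the gas phase that comes to 25.3 kcal/mol. The free energy of activation is the difference in free energy between the saddle point and the chosen starting state, and it is the quantity that enters a rate expression. What does the treatment of the soft vibrations do to it? The answer is a barrier in free energy (low modes after Grimme, 1 atm) above the separated molecules at ωB97M-V/def2-TZVP//B3LYP-D3(BJ)/def2-SVP in the gas phase that comes to 26.0 kcal/mol. The standard state is a further choice, and the other one yields a barrier in free energy (low modes after Grimme, 1 M) above the separated molecules at ωB97M-V/def2-TZVP//B3LYP-D3(BJ)/def2-SVP in the gas phase that comes to 24.1 kcal/mol.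

Next comes the level of theory, on unchanged geometries. Here, with the saddle point and the minima on both sides kept as optimised at B3LYP-D3(BJ)/def2-SVP, the barrier in electronic energy above the separated molecules in the gas phase comes to 8.7 kcal/mol at B3LYP-D3(BJ)/def2-SVP, 15.7 kcal/mol at M06-2X/def2-TZVP, 11.2 kcal/mol at PBE0-D3(BJ)/def2-TZVP, 11.9 kcal/mol at ωB97X-D/def2-SVP and 12.4 kcal/mol at ωB97M-V/def2-TZVP. Set against the level of the geometry, going from B3LYP-D3(BJ)/def2-SVP to PBE0-D3(BJ)/def2-TZVP//B3LYP-D3(BJ)/def2-SVP, in electronic energy in the gas phase, raises the barrier, counted from the separated molecules, by 2.5 kcal/mol. Likewise, going from B3LYP-D3(BJ)/def2-SVP to ωB97X-D/def2-SVP//B3LYP-D3(BJ)/def2-SVP, in electronic energy in the gas phase, raises the barrier, counted from the separated molecules, by 3.3 kcal/mol. For the remaining functional, going from B3LYP-D3(BJ)/def2-SVP to M06-2X/def2-TZVP//B3LYP-D3(BJ)/def2-SVP, in electronic energy in the gas phase, raises the barrier, counted from the separated molecules, by 7.0 kcal/mol.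

The medium is the final variable for which results exist. For the first continuum, going from the gas phase to a conductor-like polarizable continuum model of toluene at B3LYP-D3(BJ)/def2-SVP, in electronic energy, moves the barrier, counted from the separated molecules, by 0.6 kcal/mol, which counts as about the same. For the second, going from the gas phase to a conductor-like polarizable continuum model of acetonitrile at B3LYP-D3(BJ)/def2-SVP, in electronic energy, raises the barrier, counted from the separated molecules, by 1.1 kcal/mol.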